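`C1CC1[CH2:5][OH:1].C/[CH:8]=[N:2]/C>>C1CC1[CH:5]=[O:1].C[CH2:8][NH:2]C`

`FC(F)[CH2:5][OH:1].C/[CH:8]=[N:2]/C>>FC(F)[CH:5]=[O:1].C[CH2:8][NH:2]C`

Taken from left to right as drawn, the one reaction is an uncatalysed transfer of two hydrogens from an alcohol to an imine and so is the other.

The single change between the two structures is the group on C5: a cyclopropyl group in the cyclopropyl member, a difluoromethyl group in the difluoromethyl member. On the left-hand side of each reaction stand that member's alcohol, in which C5 bears O1, H5 and the group, and an imine with a double bond between C8 and N2. On the right-hand side stand an aldehyde, which holds C5 and O1, and an amine, which holds C8 and N2. The right-hand side has the bonds H5-C8 and H1-N2, which the left-hand side has not; H5-C5 and O1-H1 are gone. C5-O1 rises to a double bond, and C8-N2 drops to a single bond. On each side the changed group is bonded directly to C5, one of the atoms whose bonds change; C8 and N2 lie in the other molecule.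

Reaction energies are ranked with their signs, the more negative being the lower, and not ranked at 1.0 kcal/mol or less apart; the reaction energies compared come from the single level B3LYP-D3(BJ)/def2-SVP, for the gas phase; neither kind of energy has structures of its own: structures and harmonic frequencies are those of B3LYP-D3(BJ)/def2-SVP; either member's reaction energy is a difference between the separate, relaxed molecules of the two sides: right-hand side less left-hand side; the conditions behind a free energy are an ideal gas at 1 atm for each molecule, and 298.15 K.

In electronic energy the reaction energy of the cyclopropyl member is -7.9 kcal/mol and that of the difluoromethyl member 4.0 kcal/mol, so that the cyclopropyl member lies 11.9 kcal/mol lower.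

For the reaction energy in free energy the calculation returns -7.5 kcal/mol for the cyclopropyl member and 3.7 kcal/mol for the difluoromethyl member; the two differ by 11.2 kcal/mol, with the cyclopropyl member the lower.

Run the difluoromethyl member's reaction forwards and the cyclopropyl member's backwards, on paper: the energy of that exchange is the difluoromethyl member's reaction energy less the cyclopropyl member's.

The shifts from electronic energy to free energy are +0.4 kcal/mol (the cyclopropyl member) and -0.3 kcal/mol (the difluoromethyl member); the difference was +11.9 kcal/mol and becomes +11.2 kcal/mol: a change of 0.7 kcal/mol.

For 133 pairs from 123 reactions of the class, the median sizes are 0.5 kcal/mol for the shift of a reaction energy and 0.3 kcal/mol for the change of a difference; in eight pairs out of ten the change stays at 0.8 kcal/mol or less; 91 pairs can be ranked in electronic energy, and in free energy the ranking is unchanged in 87, reversed in none and lost, as too close, in 4; this pair is part of that count.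

Given a further pair from this class, take the difference in free energy to be its value in electronic energy: within 0.8 kcal/mol of that value eight times out of ten; the ranking is kept in 87 of 91 ranked pairs; one reaction energy alone shifts by 0.5 kcal/mol in the median, more than the 0.3 kcal/mol of a difference but short of double; agreement between the two settings is counted; the accuracy of the harmonic treatment is a separate matter.

In this pair the difference changes by 0.7 kcal/mol, within the rule's 0.8 kcal/mol; in electronic energy as in free energy, the lower reaction energy belongs to the cyclopropyl member.

How often such an estimate holds was counted on some computed cases of the class; for further cases it may hold less often.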